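`[CH:7]#[N+:1][CH2-:9].N#Cc1cccc([C:2]#[CH:4])c1`

Start with what sits on the reacting atoms as drawn: one hydrogen on C7 and a methylene end at C9 in the small partner, one hydrogen on C4 and a benzene ring on C2 in the alkyne, in `[CH:7]#[N+:1][CH2-:9].N#Cc1cccc([C:2]#[CH:4])c1>>N#Cc1cccc([C:2]2=[CH:4][CH:7]=[N:1][CH2:9]2)c1`. As drawn, from left to right, this step is a 1,3-dipolar cycloaddition of a nitrile ylide to an alkyne.

N1 stands between C7 and C9, triple-bonded to C7, and carries the formal positive charge; C9 carries the formal negative charge. The benzene ring bears a cyano group meta to C2. C7-C4 forms, joining the hydrogen-bearing end of the ylide to the terminal carbon of the alkyne. C9-C2 forms, joining the methylene end to the carbon that holds the benzene ring. C4-C2 is drawn triple in the alkyne and double in the product, and the triple bond at N1 is drawn double in the product. Neither formal charge appears in the product. The product's ring holds five atoms, four carbons and one nitrogen.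

Every structure stays as optimised in the gas phase; a solvent model changes the energy alone; one level serves throughout, B3LYP-D3(BJ)/def2-SVP, and the energies are electronic; a barrier is counted from the separated molecules. For this step a barrier of 4.6 kcal/mol in the gas phase stands beside one of 6.6 kcal/mol in a conductor-like polarizable continuum model of acetonitrile, and the shift is +2.0 kcal/mol. In the class as counted, 305 steps, the shifts centre on a median of +1.8 kcal/mol, with eight of ten inside +1.1 kcal/mol to +2.6 kcal/mol; this step, itself counted, lies within that span. With a further step of the class in view, the barrier in the conductor-like model of acetonitrile is estimated as the one in the gas phase plus 1.8 kcal/mol, the margin being 0.8 kcal/mol (so far does the span reach from its median); the margin takes up the spread of the shift: how near a continuum model comes to a real solvent is another matter. Taking this step as the case, 4.6 kcal/mol plus 1.8 kcal/mol is 6.4 kcal/mol; the barrier computed in the conductor-like model of acetonitrile is 6.6 kcal/mol; the gap, 0.2 kcal/mol, lies inside the margin; without the 1.8 kcal/mol of the rule the gap is 2.0 kcal/mol.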